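In `C/[N:9]=[N+:7](\C)[N-:8]C(=O)C(F)(F)F.c1coc([C:4]#[CH:5])n1>>C[N:9]1[N:7](C)[N:8](C(=O)C(F)(F)F)[CH:5]=[C:4]1c1ncco1` the bonds to make are N9-C4 and N8-C5. Nothing has to break outright: N9-N7 drops to a single bond and C4-C5 drops to a double bond.

Take the nitrogen partner. It is a chain of three nitrogens, N9, N7 and N8. N9 carries a methyl group and is double-bonded to N7, which carries the second methyl group and is drawn with a formal plus. N8 is drawn with a formal minus and carries the trifluoroacetyl group, a carbonyl with a trifluoromethyl group on it. The ends of the chain are N9 and N8, so those are the two atoms that take on new partners.

Now the alkyne partner. C4 and C5 share the triple bond. C5 is the end carbon and carries a hydrogen. C4 carries an oxazole ring, joined through the ring carbon that stands between oxygen and nitrogen. None of the atoms of that ring bears a label.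

The reaction as drawn settles which end goes where. N9, the methyl end, is joined to C4, the carbon with the oxazole. N8, the end with the trifluoroacetyl group, is joined to C5, the carbon with the hydrogen.

The product as drawn holds a new ring of five atoms: three nitrogens in a row and two carbons joined by a double bond. The formal plus and minus are gone, and each of the three nitrogens has three single bonds. This is one step with one saddle point, and at that saddle point the reacting atoms N9, N7, N8, C5 and C4 form a ring of five atoms. How high is the barrier to reach it?

Energies are electronic, at B3LYP-D3(BJ)/def2-SVP; the barrier is counted from the complex of the two partners; each number in a solvent rests on single points at the gas-phase geometries and is set against the gas phase; 0.5 kcal/mol or less counts as about the same. The calculation gives this step a barrier of 16.9 kcal/mol in the gas phase. With the conductor-like model, acetonitrile lowers the barrier by 0.6 kcal/mol; toluene lowers it by 0.4 kcal/mol: the second counts as about the same as in the gas phase. The oxazole ring stays on C4 and the trifluoroacetyl group stays on N8 through the whole step. With SMD, acetonitrile lowers the barrier by 1.2 kcal/mol; toluene lowers it by 0.9 kcal/mol. For acetonitrile SMD leaves the barrier 0.6 kcal/mol below the conductor-like model's, the larger of the two gaps between the models. By charge is meant the IAO charge. The labelled atoms are the three chain nitrogens N9, N7 and N8 and the two alkyne carbons C4 and C5, and at them N9-C4 and N8-C5 form, N9-N7 drops to a single bond and C4-C5 drops to a double bond. Signs aside, the labelled atoms bear 0.27 e less charge at the transition state than at the reactant end of the path. In every 100 steps computed alike whose labelled atoms bear over 0.10 e less charge, signs aside, at the transition state, acetonitrile in the conductor-like model lowers the barrier in 31, raises it in 33 and leaves it about the same in 36: this step belongs to the 31 with the lower barrier; in SMD acetonitrile lowers this step's barrier.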